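`C[Si](C)(C)O[C:3](=[CH2:5])[CH2:2][O:7][S@:4](C)=O`

A trimethylsilyloxy group sits on C3 and a methyl group on S4 in the step drawn as `C[Si](C)(C)O[C:3](=[CH2:5])[CH2:2][O:7][S@:4](C)=O>>C[Si](C)(C)O[C:3]([CH2:5][S@@:4](C)(=O)=[O:7])=[CH2:2]`. The step drawn here, read from left to right, is a [2,3] rearrangement of an allyl sulfinate to an allyl sulfone.

What is the reactant? C3 is an alkene carbon: a double bond joins it to the methylene end C5, and a single bond joins it to the methylene carbon C2. C2 bears O7, and O7 links to S4, which also holds a doubly bonded oxygen.

Which bonds change? C5-S4 forms and C2-O7 breaks. C3-C2 rises to a double bond, C5-C3 drops to a single bond, and O7-S4 rises to a double bond.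

What surrounds sulfur in the product? S4 bears the methyl group, C5 and two doubly bonded oxygens, O7 among them.

What do the reacting atoms form at the saddle point? There, C2, C3, C5, S4 and O7 form a ring of five atoms.

Each barrier stands above the reactant at its lowest located minimum; the barriers told here are electronic energies, all at B3LYP-D3(BJ)/def2-SVP; no structure was relaxed in a solvent model: each such model acts on the gas-phase geometries as they are. This step's barrier stands at 35.2 kcal/mol in a conductor-like polarizable continuum model of acetonitrile and at 35.8 kcal/mol in the SMD (solvation model based on density) continuum model of acetonitrile; the shift with the change of model is +0.6 kcal/mol. With 96 steps of this class counted, the shift of the barrier has +0.5 kcal/mol as its median and +0.3 kcal/mol to +0.9 kcal/mol as the span of eight in ten; this step belongs to those counted and lies within that span. As for a further step of this class, add 0.5 kcal/mol to its barrier in the conductor-like model of acetonitrile to estimate the one in the SMD model of acetonitrile, the margin being 0.4 kcal/mol, the span's greatest distance from the median; the margin is on the shift alone, not on how true either model is; with 0.4 kcal/mol of margin on 0.5 kcal/mol, eight cases of ten share the sign of the shift, while its size runs from +0.3 kcal/mol to +0.9 kcal/mol. For the step at hand, 35.2 kcal/mol plus 0.5 kcal/mol gives 35.7 kcal/mol; the calculation in the SMD model of acetonitrile gives 35.8 kcal/mol; the two lie 0.1 kcal/mol apart, inside the margin; the barrier in the conductor-like model of acetonitrile, left as it is, lies 0.6 kcal/mol from the value computed in the SMD model of acetonitrile.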